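Looking at the drawing, `c1(ccc(C(C)(C)C)cc1)CNC(c1n(C)nc(CC(F)F)[c:3]1[Cl:1])=O.c1n[n-:9]cc1>>CC(C)(C)c1ccc(cc1)CNC(c1n(C)nc(CC(F)F)[c:3]1-[n:9]1cccn1)=O.[Cl-:1]`, I go straight to C3. It is a carbon of a five-membered ring with two neighbouring nitrogens, one of which carries a methyl group, and it bears the chlorine Cl1. On one side of C3 the next ring carbon bears a difluoroethyl group. On the other side the next ring carbon bears an amide carbonyl, and the amide nitrogen carries a benzyl group with a tert-butyl group on its benzene ring. The other partner is the pyrazolide, also a five-membered ring with two neighbouring nitrogens, and its negative charge is drawn on N9. Comparing the two sides of the arrow, two bonds change: C3-N9 forms and C3-Cl1 breaks, and Cl1 appears as chloride.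

In kind, the step is an attack by an anion on a halogen-bearing aromatic carbon.

Several things are open. How long are the forming bond and the breaking bond at the transition state? Which partner gives up charge? How high is the barrier?

The saddle point shows C3-N9 of length 1.88 Å and C3-Cl1 at 1.86 Å in the transition state. Set beside these, the computation shows C3-Cl1 of length 1.72 Å in the path's first minimum and C3-N9 at 1.41 Å at the product end of the path.

The next thing to look at is the bond orders, and bond orders (Wiberg) and charges come from GFN2-xTB. How far has each bond changed at the saddle point? That structure has a bond order of 0.44 for C3-N9 in the transition structure beside a bond order of 0.81 for C3-Cl1.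

Now the electrons. The drawing puts the negative charge on the pyrazolide. Which way has charge moved at the saddle point? The pyrazolide has given up charge at the saddle point, and the substrate has taken up charge at the saddle point.

That leaves the energy. For this, barriers count from the partners' complex, as gas-phase electronic energy, if nothing else is said. Behind both energies and geometries stands the neural network potential OrbMol v2. The computation yields a 33.8 kcal/mol barrier. The barrier is that of one initial conformer.

How do the products stand, with the two rings joined through C3-N9 and Cl1 gone as chloride? The step comes with a -31.2 kcal/mol reaction energy, between the minima at either end, where the products lie together as one complex. The potential imitates ωB97M-V/def2-TZVPD. To match DFT on like steps, the energy of the saddle point was lowered by three tenths of a kcal/mol.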